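Start with what you can read off the drawing: `CS[c:4]1o[cH:2][cH:8][cH:5]1.Clc1ccccc1[CH:6]=[O:9]>>CS[C@:4]12O[C@H:2]([CH:8]=[CH:5]1)[C@@H:6](c1ccccc1Cl)[O:9]2`. The other aldehyde is `COC([CH:6]=[O:9])OC`, and the furan `CS[c:4]1[cH:5][cH:8][cH:2]o1` stays the same in both reactions. What sits on the reacting atoms? The furan carries a methylthio group on C4 and a hydrogen on C2, and these are the two ring carbons joined to the ring oxygen. The aldehyde carbon C6 carries a hydrogen, the double bond to O9 and one further group. Two bonds form, C2-C6 and C4-O9. So the group that is changed sits directly on C6, an atom that gains a bond, and it is either 2-chlorophenyl or dimethoxymethyl.

What might you forecast from the drawing alone? The forecaster reasoned that a more electrophilic aldehyde should react over a lower barrier. The forecaster argued that the dimethoxymethyl group should withdraw strongly through its saturated carbon and would sacrifice no conjugation with the carbonyl. The forecaster expected the 2-chlorophenyl ring to stabilise its aldehyde by conjugation and to lose part of that conjugation on the way up. The forecaster concluded that the dimethoxymethyl member should have the lower barrier, and it guessed the width of the gap too.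

The level is ωB97M-V/def2-TZVP//B3LYP-D3(BJ)/def2-SVP in the gas phase, the energies are given in electronic energy and a barrier is counted from the separated molecules, unless something else is named. Each member's transition state is the exo one; the endo paths are not compared here. The blind forecast that the dimethoxymethyl member would have the lower barrier holds: the barrier in electronic energy above the separated molecules at ωB97M-V/def2-TZVP//B3LYP-D3(BJ)/def2-SVP in the gas phase for the dimethoxymethyl member, 16.0 kcal/mol, is lower than that for the 2-chlorophenyl member, 19.9 kcal/mol. On the size of the gap, the blind forecast of 2.0 kcal/mol for the gap by which the dimethoxymethyl member would lie below the other, both barriers taken in electronic energy above the separated molecules at ωB97M-V/def2-TZVP//B3LYP-D3(BJ)/def2-SVP in the gas phase, came out 1.9 kcal/mol too small, which counts as a hit. Going from the 2-chlorophenyl member to the dimethoxymethyl member, the barrier in electronic energy above the separated molecules at ωB97M-V/def2-TZVP//B3LYP-D3(BJ)/def2-SVP in the gas phase of the dimethoxymethyl member lies 3.9 kcal/mol below that of the 2-chlorophenyl member. A second pair of barriers is worth a glance: the barrier in electronic energy above the separated molecules at B3LYP-D3(BJ)/def2-SVP in the gas phase for the dimethoxymethyl member, 12.7 kcal/mol, is lower than that for the 2-chlorophenyl member, 19.3 kcal/mol.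

Now you turn to the transition states. By bond order is meant the Wiberg bond order in the IAO basis, by charge the IAO charge, at B3LYP-D3(BJ)/def2-SVP. The varied group stands on C6. The next bond to ask about is C2-C6. The two members are about the same in the C2-C6 distance, the charge on C2, the charge on C6 and the charge on O9, all at the transition state. What of C4-O9? C4-O9 at the transition state of the 2-chlorophenyl member, 2.03 Å, is shorter than that bond at the transition state of the dimethoxymethyl member, 2.15 Å. Inside each member, at the transition state of the 2-chlorophenyl member, C2-C6 is further along than C4-O9, and at the transition state of the dimethoxymethyl member, C4-O9 is less advanced than C2-C6. Along the path, the transition state is central in both members. On C4 the calculation has a charge of 0.19 e on C4 at the transition state of the 2-chlorophenyl member and a charge of 0.17 e on C4 at the transition state of the dimethoxymethyl member.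

Where does the step end? The reaction energy in electronic energy between the separate, relaxed molecules of the two sides at ωB97M-V/def2-TZVP//B3LYP-D3(BJ)/def2-SVP in the gas phase for the 2-chlorophenyl member, -0.4 kcal/mol, is higher than that for the dimethoxymethyl member, -4.7 kcal/mol.

And the C4-O9 distance at the transition state, does it go along with the barrier?

In this pair the lower barrier in electronic energy above the separated molecules at ωB97M-V/def2-TZVP//B3LYP-D3(BJ)/def2-SVP in the gas phase goes with the longer C4-O9 distance at the transition state.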